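Both reactions use the same carbon frame. In `C[C:8](=[C:7](O)O)[CH2:9][O:1]O` the carbon C7 bears two hydroxyl groups and is drawn with a double bond to C8; C8 bears a methyl group and the methylene carbon C9, and C9 is bonded to O1. In the product `C[C:8]([C:7](O)(O)[O:1]O)=[CH2:9]` the oxygen O1 stands on C7. Between the two drawings C7-O1 forms and C9-O1 breaks, C7-C8 drops to a single bond, and C9-C8 rises to a double bond. The four reacting atoms make up a ring of four at the transition state. The second reaction, `C[C:8](=[C:7](O)O)[CH2:9][OH:1]>>C[C:8]([C:7](O)(O)[OH:1])=[CH2:9]`, repeats all of this. The one change sits directly on O1, the atom that gives up one bond and receives another: a hydroxy group in the hydroxy member, a hydrogen atom in the hydrogen member.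

From the structures alone, the forecaster pictured a charge-separated transition state, in which O1 would take on anionic character. The forecaster argued that the carbon fragment would be an allyl cation, supported by the two hydroxyl groups on C7. It reasoned that a second oxygen next to O1 should stabilise negative charge there by induction. It also thought that the bond from C9 to a peroxide oxygen would be weaker than that to a simple hydroxyl oxygen. The forecaster judged that the peroxide oxygen might be a poorer nucleophile toward C7, but that leaving ability should decide the matter. The hydroxy member was therefore expected to have the lower barrier, by a stated gap.

For the energies that speak to this, the level is B3LYP-D3/TZVP in the gas phase and the energies are given in electronic energy, unless something else is named; a barrier is counted from the reactant as the data set optimised it on its own. The energies are the RGD1 data set's own, at B3LYP-D3/TZVP; the set assigned each saddle point to its reaction with a trained classifier and reports no path followed from any of them at a DFT level; bond orders and charges are ours, at B3LYP-D3(BJ)/def2-SVP on the data set's geometries. On the two barriers: the blind forecast that the hydroxy member would have the lower barrier holds: the barrier in electronic energy at B3LYP-D3/TZVP in the gas phase (above the reactant as the data set optimised it on its own) for the hydrogen member, 55.2 kcal/mol, is higher than that for the hydroxy member, 44.7 kcal/mol. According to the calculation, the barrier in electronic energy at B3LYP-D3/TZVP in the gas phase (above the reactant as the data set optimised it on its own) of the hydroxy member lies 10.5 kcal/mol below that of the hydrogen member. On the size of the gap: the blind forecast of 6.0 kcal/mol for the gap by which the hydroxy member would lie below the other, both barriers taken in electronic energy at B3LYP-D3/TZVP in the gas phase (above the reactant as the data set optimised it on its own), came out 4.5 kcal/mol too small.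

The two transition states can now be set side by side. A word on definitions comes beforehand: bond orders are Wiberg bond orders in the IAO basis, at B3LYP-D3(BJ)/def2-SVP on the data set's geometries. The changed group stands on O1. The bond to ask about next is C9-O1, and the calculation finds that C9-O1 at the transition state of the hydrogen member, 2.24 Å, is longer than that bond at the transition state of the hydroxy member, 2.17 Å. Within the hydroxy member, C7-O1 at the transition state of the hydroxy member, 2.33 Å, is longer than C9-O1, 2.17 Å, and at the transition state of the hydroxy member, C7-O1 is less advanced than C9-O1. Within the hydrogen member, C9-O1 at the transition state of the hydrogen member, 2.24 Å, is shorter than C7-O1, 2.34 Å, and C9-O1 is further along than C7-O1 at the transition state of the hydrogen member. On the remaining descriptors, the two members are about the same in the C7-O1 distance, the mean share of their change in bond order that the two forming and breaking bonds have made and the synchronicity, all at the transition state, and the transition state is central in both members. For the energy change between the two sides, the calculation gives that the reaction energy in electronic energy at B3LYP-D3/TZVP in the gas phase (between the molecules of the two sides, each as the data set optimised it on its own) for the hydrogen member, -5.4 kcal/mol, is lower than that for the hydroxy member, -0.1 kcal/mol.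

Which C9-O1 distance at the transition state goes with the lower barrier?

In this pair the lower barrier in electronic energy at B3LYP-D3/TZVP in the gas phase goes with the shorter C9-O1 distance at the transition state.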